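The bonds to be made and broken are read from the atom labels of the reaction as drawn: `COC(=O)[c:1]1c(=O)o[cH:3][cH:2][cH:5]1.c1csc([CH:6]=[CH2:7])n1>>COC(=O)[C@@:1]12C(=O)O[C@@H:3]([CH:2]=[CH:5]1)[CH2:7][C@H:6]2c1nccs1`. The step drawn here, read from left to right, is a Diels-Alder reaction of a 2-pyrone with an alkene. The pyrone `COC(=O)[c:1]1[cH:5][cH:2][cH:3]oc1=O` is a six-membered ring of five carbons and one oxygen. The ring oxygen is bonded on one side to C3 and on the other to the lactone carbonyl carbon, and that carbonyl carbon is bonded to C1. C1 bears a methyl ester group and no hydrogen, while C3, C2 and C5 each bear one hydrogen. Written with localised double bonds, the ring has one double bond between C1 and C5 and another between C2 and C3, joined through the single bond C5-C2; these four carbons make up the diene. The alkene `[CH2:7]=[CH:6]c1nccs1` is a vinyl group on a thiazole ring. C6 bears one hydrogen and is bonded to the ring carbon that lies between sulfur and nitrogen, and C7 is a methylene end. Two bonds form: C1-C6, at the carbon with the ester group, and C3-C7, at the carbon next to the ring oxygen. No bond breaks outright. C6-C7 drops to a single bond, as do C1-C5 and C2-C3, and C5-C2 rises to a double bond. The product `COC(=O)[C@@:1]12[CH:5]=[CH:2][C@@H:3]([CH2:7][C@H:6]1c1nccs1)OC2=O` has a new six-membered carbocycle of C1, C5, C2, C3, C7 and C6, and the lactone unit of carbonyl carbon and ring oxygen links C1 and C3 across it. C1 now bears the ester group, the lactone carbonyl carbon, C5 and C6; C3 bears the ring oxygen, one hydrogen, C2 and C7; C6 bears the thiazole ring and one hydrogen. Geometries from B3LYP-D3(BJ)/def2-SVP; on them electronic energies in the gas phase, barriers from the separated molecules. From B3LYP/def2-SVP to B3LYP-D3(BJ)/def2-SVP this step's barrier goes from 22.3 kcal/mol to 7.7 kcal/mol: by -14.6 kcal/mol. Over 36 steps of the class, computed alike, that change has a median of -12.5 kcal/mol; its middle eight tenths run from -13.9 kcal/mol to -11.0 kcal/mol: this step lies under the lower end of that span. For a next step of this class computed alike: add the class's median to the barrier at B3LYP/def2-SVP and allow for 1.5 kcal/mol: in eight of ten or more of these steps the sum lay that near the barrier at B3LYP-D3(BJ)/def2-SVP. This step's own sum, 9.8 kcal/mol, misses its barrier at B3LYP-D3(BJ)/def2-SVP by 2.1 kcal/mol: more than the allowance; with nothing added the two barriers lie 14.6 kcal/mol apart; this step is itself among the 36 steps counted. With the geometries unchanged, a better level, ωB97M-V/def2-TZVP, gives this step a barrier of 14.7 kcal/mol.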